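Start from the drawings. The two partners are `c1ccc([N-:6][N+:1]#[CH:9])cc1` and `CC[C:4]#[CH:2]`. In the nitrile imine, N6 carries the phenyl ring and the formal negative charge, N1 next to it carries the formal positive charge, and C9 is a terminal carbon with one hydrogen, joined to N1 by a triple bond. In the alkyne, C4 carries the ethyl group and C2 ends in a hydrogen. The reacting ends are C9 and N6 on one side, C2 and C4 on the other. No bond to the phenyl ring or the ethyl group forms or breaks as drawn. Note to self: the drawing fixes the kinds of new bond, one carbon-carbon and one carbon-nitrogen, and it leaves open which way round the alkyne meets the dipole.

That gives a fork with two names. One is the substituted carbon at nitrogen path: `c1ccc([N-:6][N+:1]#[CH:9])cc1.CC[C:4]#[CH:2]>>CC[c:4]1[n:6](-c2ccccc2)[n:1][cH:9][cH:2]1`. Here C9-C2 and N6-C4 form, the ethyl-bearing carbon ends up bonded to the nitrogen with the phenyl ring, and the product is `CCc1ccnn1-c1ccccc1`. The other is the substituted carbon at carbon path: `c1ccc([N-:6][N+:1]#[CH:9])cc1.CC[C:4]#[CH:2]>>CC[c:4]1[cH:9][n:1][n:6](-c2ccccc2)[cH:2]1`. Here C9-C4 and N6-C2 form, the ethyl-bearing carbon ends up bonded to C9, and the product is `CC[c:4]1[cH:9][n:1][n:6](-c2ccccc2)[cH:2]1`. Both products are five-membered rings with N1 and N6 side by side; they differ in where the ethyl group stands relative to the phenyl-bearing nitrogen.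

The forecaster reasoned that the orbital match between the partners would decide the direction. It reasoned that C9 would be the most nucleophilic end of the dipole, with the larger frontier coefficient. The forecaster thought, probably mistakenly, that the ethyl group should push density toward C4 and that C2 would carry the larger coefficient of the accepting orbital; an alkyl group usually pushes the π density toward the far carbon, here C2, making it the more nucleophilic end. The forecaster expected that the best overlap would pair C9 with C2 and leave N6 to close onto C4. The forecaster judged that placing the ethyl group beside the phenyl-bearing nitrogen would carry a penalty, and it reasoned that the slender linear alkyne should keep that penalty small. The forecaster argued that the orbital preference should outweigh that penalty. The forecaster expected that the substituted carbon at nitrogen path would have the lower barrier, and it guessed a figure for the gap.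

The level is ωB97M-V/def2-TZVP//B3LYP-D3(BJ)/def2-SVP in the gas phase, the energies are given in electronic energy and a barrier is counted from the separated molecules, unless something else is named. On the order of the two barriers, the blind forecast that the substituted carbon at nitrogen path would have the lower barrier holds: the barrier in electronic energy above the separated molecules at ωB97M-V/def2-TZVP//B3LYP-D3(BJ)/def2-SVP in the gas phase on the substituted carbon at nitrogen path, 8.2 kcal/mol, is lower than that on the substituted carbon at carbon path, 9.9 kcal/mol. The blind forecast of 1.5 kcal/mol for the gap by which the substituted carbon at nitrogen path would lie below the other, both barriers taken in electronic energy above the separated molecules at ωB97M-V/def2-TZVP//B3LYP-D3(BJ)/def2-SVP in the gas phase, came out 0.2 kcal/mol too small, which counts as a hit.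

Now the saddle points, where a ring of five reacting atoms is taking shape on each path. The optimised structure on the nitrogen side of the fork has C9-C2 at 2.28 Å and N6-C4 at 2.59 Å at the transition state of the substituted carbon at nitrogen path. Its rival has C9-C4 at 2.29 Å and N6-C2 at 2.48 Å at the transition state of the substituted carbon at carbon path. With both saddle points in hand, the barrier in electronic energy above the separated molecules at ωB97M-V/def2-TZVP//B3LYP-D3(BJ)/def2-SVP in the gas phase of the substituted carbon at nitrogen path lies 1.7 kcal/mol below that of the substituted carbon at carbon path. On these barriers, the substituted carbon at nitrogen path is favoured over the substituted carbon at carbon path, of the paths computed.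

What sets the two saddle points apart? A convention for what comes next: by bond order is meant the Wiberg bond order in the IAO basis, at B3LYP-D3(BJ)/def2-SVP. The transition state is early in both paths. In numbers, the mean share of their change in bond order that the two forming bonds have made at the transition state of the substituted carbon at carbon path, 16%, and that at the transition state of the substituted carbon at nitrogen path, 15%, are about the same. Now the balance between the new bonds on each path: the synchronicity at the transition state of the substituted carbon at nitrogen path, 0.78, is smaller than that at the transition state of the substituted carbon at carbon path, 0.87. Bond by bond, C9-C4 and N6-C2 are about equally far along at the transition state of the substituted carbon at carbon path.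

The two pyrazoles themselves come next: the reaction energy in electronic energy between the separate, relaxed molecules of the two sides at ωB97M-V/def2-TZVP//B3LYP-D3(BJ)/def2-SVP in the gas phase on the substituted carbon at carbon path, -108.2 kcal/mol, and that on the substituted carbon at nitrogen path, -108.9 kcal/mol, are about the same. A second pair of barriers belongs here: the barrier in electronic energy above the separated molecules at B3LYP-D3(BJ)/def2-SVP in the gas phase on the substituted carbon at nitrogen path, 4.5 kcal/mol, is lower than that on the substituted carbon at carbon path, 6.5 kcal/mol.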